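What does the step `FC(F)(F)/[CH:2]=[CH:1]/[O:7][CH2:6][C:8]#[CH:5]>>FC(F)(F)[C@H:2]([CH:5]=[C:8]=[CH2:6])[CH:1]=[O:7]` do to its bonds, and how high is its barrier?

C2-C5 forms and O7-C6 breaks: these are the one bond made and the one bond broken. The reactant is drawn as an open chain. The trifluoromethyl group stands on C2, C2 is double-bonded to C1, and C1 carries the ether oxygen O7. O7 is joined to the methylene carbon C6, C6 to the alkyne carbon C8, and C8 by a triple bond to the terminal carbon C5. Along this chain, C2 and C5 are the two ends and O7-C6 is the middle bond. Joining the ends and cutting the middle turns one open chain into another. At the saddle point the reacting atoms form a ring of six atoms.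

Four bonds change order as drawn, without being made or broken. On the drawn structures, three electron pairs change places: the pairs of O7-C6, of the pi bond of C2-C1 and of one pi bond of C8-C5 end up in C2-C5 and in new pi bonds of C1-O7 and C6-C8. C1-O7 rises to a double bond, so C1 becomes an aldehyde carbon, and C2-C1 drops to a single bond. C6-C8 rises to a double bond and the triple bond C8-C5 becomes a double bond, so C5, C8 and C6 form an allene with C8 at its centre. The methylene carbon C6, bound to oxygen in the reactant, is the terminal carbon of that allene in the product. C2 now bears four different groups: a hydrogen, the trifluoromethyl group, the aldehyde carbon C1 and the allene carbon C5.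

Each number in a solvent rests on single points at the gas-phase geometries, in electronic energy at B3LYP-D3(BJ)/def2-SVP, and is set against the gas phase; the barrier is counted from the minimum at the reactant end of the path; up to 0.5 kcal/mol counts as about the same. The calculation finds a barrier of 27.2 kcal/mol in the gas phase for this step. With the conductor-like model, acetonitrile raises the barrier by 1.2 kcal/mol; toluene raises it by 0.7 kcal/mol. With SMD, acetonitrile raises the barrier by 1.2 kcal/mol; toluene raises it by 0.4 kcal/mol: the second counts as about the same as in the gas phase. The conductor-like model and SMD lie within 0.5 kcal/mol of each other in the barrier, for each solvent. The charges are IAO charges. The labelled atoms as drawn are C2, C1, O7, C6, C8 and C5, and at them C2-C5 forms, O7-C6 breaks, C1-O7 and C6-C8 rise to double bonds, C2-C1 drops to a single bond and the triple bond C8-C5 becomes a double bond. Signs aside, the labelled atoms bear 0.14 e more charge at the transition state than at the reactant end of the path. Take 100 steps computed alike whose labelled atoms bear over 0.10 e more charge, signs aside, at the transition state: acetonitrile in the conductor-like model lowers the barrier in 64 of them, leaves it about the same in 20 and raises it in 16; this step is among the 16 with the higher barrier; in SMD acetonitrile raises this step's barrier.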